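Note to self on this one: the forecaster saw the structures, the bonds that change, the level, the medium and what was asked, and it saw no number of the calculation. The reaction as drawn is `C/[N+:7]([CH2-:5])=[CH:8]\c1ccc([N+](=O)[O-])cc1.FC(F)[C:9]#[CH:4]>>C[N:7]1[CH2:5][C:9](C(F)F)=[CH:4][C@H:8]1c1ccc([N+](=O)[O-])cc1`. As drawn, from left to right, this step is a 1,3-dipolar cycloaddition of an azomethine ylide to an alkyne. Partner A is `[CH2-:5]/[N+:7](C)=[CH:8]/c1ccc([N+](=O)[O-])cc1`, which bears C5, N7 and C8, and partner B is `[CH:4]#[C:9]C(F)F`, which bears C4 and C9.

Reading the drawing: N7 carries the methyl group and sits between C5, a methylene end, and C8, which bears the nitrophenyl ring and one hydrogen. C4 is the terminal alkyne carbon with its hydrogen, and C9 carries the difluoromethyl group. C8-C4 and C5-C9 are the new bonds, and the product ring holds N7, C5, C9, C4 and C8. In the drawn product C4-C9 is a double bond and C8-N7 a single bond.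

The forecaster reasoned that partner A should be a high-lying, electron-rich dipole donating into the empty pi orbital of partner B. It thought the difluoromethyl group would lower that empty orbital and speed the addition. It expected this help to be weaker than a conjugating acceptor would give. The forecaster judged that the nitrophenyl group would spread the negative charge of partner A and damp its reactivity somewhat. It reasoned that these effects should fix its estimate of the barrier above the complex. The forecaster thought C5 should be the more nucleophilic end of partner A. It expected C8, flanked by the aryl group, to be less electron-rich. C5-C9 should therefore be the shorter forming bond at the transition state, and C8-C4 the longer one. The forecaster reasoned that a strongly exothermic step should reach its transition state early, with both forming bonds still long.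

Now the calculation. The setting, unless another is named: electronic energy, M06-2X/def2-TZVP//B3LYP-D3(BJ)/def2-SVP, the gas phase, with a barrier measured from the complex of the two partners. The path runs in one stage. For the whole step there is a reaction energy of -76.0 kcal/mol between the minima at the two ends of the path, in electronic energy at M06-2X/def2-TZVP//B3LYP-D3(BJ)/def2-SVP in the gas phase. The climb to the saddle point is a barrier that comes to 4.5 kcal/mol above the complex of the two partners, in electronic energy at M06-2X/def2-TZVP//B3LYP-D3(BJ)/def2-SVP in the gas phase. The blind forecast of 9.0 kcal/mol for the barrier in electronic energy above the complex of the two partners at M06-2X/def2-TZVP//B3LYP-D3(BJ)/def2-SVP in the gas phase turned out 4.5 kcal/mol too high.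

What does reaching the saddle point cost each partner? The electronic distortion energy of partner A at B3LYP-D3(BJ)/def2-SVP in the gas phase, 5.0 kcal/mol, and that of partner B, 5.9 kcal/mol, are about the same. Against that cost stands an electronic interaction energy of -15.7 kcal/mol between the two distorted partners at the transition state at B3LYP-D3(BJ)/def2-SVP in the gas phase.

Where do the frontier orbitals sit? Partner A has the HOMO of partner A at -5.0 eV at B3LYP-D3(BJ)/def2-SVP and the LUMO of partner A at -2.3 eV at B3LYP-D3(BJ)/def2-SVP. Partner B has the HOMO of partner B at -8.5 eV at B3LYP-D3(BJ)/def2-SVP and the LUMO of partner B at -0.1 eV at B3LYP-D3(BJ)/def2-SVP. The gap from the HOMO of partner A to the LUMO of partner B at B3LYP-D3(BJ)/def2-SVP, 4.9 eV, is smaller than the gap from the HOMO of partner B to the LUMO of partner A at B3LYP-D3(BJ)/def2-SVP, 6.2 eV.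

Geometry next. The optimised structure has C8-C4 at 2.49 Å at the transition state. The forecast of 2.40 Å for C8-C4 turned out 0.09 Å too short, which counts as a hit. On the other side of the ring sits C5-C9 at 2.43 Å. The forecast of 2.20 Å for C5-C9 turned out 0.23 Å too short. C5-C9 at the transition state, 2.43 Å, is shorter than C8-C4, 2.49 Å. The product has C8-C4 at 1.51 Å at the product end of the path and C5-C9 at 1.51 Å.

Then the electrons. By bond order is meant the Wiberg bond order in the IAO basis, by charge the IAO charge, at B3LYP-D3(BJ)/def2-SVP. Partner A has given up 0.15 e of charge at the transition state, and partner B has taken up 0.15 e of charge at the transition state. The bonds of the old framework stand at C8-N7 with a bond order of 1.27 at the transition state, C4-C9 with a bond order of 2.63 and C5-N7 with a bond order of 1.37. For the new bonds, the bond order of C8-C4 at the transition state, 0.20, and that of C5-C9, 0.20, are about the same. C8-C4 has covered 18% of the way to its product bond order at the transition state, and C5-C9 has covered 19% of the way to its product bond order. At the transition state, C5-C9 and C8-C4 are about equally far along, with a synchronicity of 0.97 at the transition state. On average the two forming bonds stand at 19% of their change in bond order at the transition state. The blind forecast that the transition state would be early holds: the saddle point is early.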